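`CC(C)[C:3]([C:8](C)=[O:2])=[C:10]=[O:4].FC(F)(F)[CH:1]=[O:5]>>CC(C)[C:3]1=[C:8](C)[O:2][C@@H:1](C(F)(F)F)[O:5][C:10]1=[O:4]`

`CC(C)[C:3]([C:8](C)=[O:2])=[C:10]=[O:4].[CH2:1]=[O:5]>>CC(C)[C:3]1=[C:8](C)[O:2][CH2:1][O:5][C:10]1=[O:4]`

Taken from left to right as drawn, the one reaction is a [4+2] cycloaddition of an alpha-oxoketene with a carbonyl compound to a 1,3-dioxin-4-one and so is the other.

The trifluoromethyl member and the hydrogen member share one left-hand molecule, the alpha-oxoketene `C[C:8](=[O:2])[C:3](=[C:10]=[O:4])C(C)C`. Its C3 carries an isopropyl group, a double bond to the ketene carbon C10 and a single bond to the acetyl carbon C8. C10 has a double bond to O4, and C8 has one to O2. The other left-hand molecule has the carbonyl double bond C1-O5: trifluoroacetaldehyde `O=CC(F)(F)F` in the trifluoromethyl member, formaldehyde `C=O` in the hydrogen member.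

The right-hand side of each reaction is one molecule, `C[C:8]1=[C:3](C(C)C)[C:10](=[O:4])[O:5][C@H:1](C(F)(F)F)[O:2]1` for the trifluoromethyl member and `C[C:8]1=[C:3](C(C)C)[C:10](=[O:4])[O:5][CH2:1][O:2]1` for the hydrogen member, built on a six-membered ring with two oxygens in it. Its ring atoms, in order, are C3, C8, O2, C1, O5 and C10, with O4 outside the ring on C10.

In both members the right-hand side has two bonds that the left-hand side lacks: O2-C1 forms and C10-O5 forms. O2-C8 drops to a single bond, C3-C10 drops to a single bond, C1-O5 drops to a single bond, and C8-C3 rises to a double bond.

The changed group stands directly on C1, an atom whose bonds change. In the trifluoromethyl member C1 carries a trifluoromethyl group and one hydrogen; in the hydrogen member it carries two hydrogens. On the left-hand side the group is on the carbonyl carbon, on the right-hand side on the ring carbon between the two ring oxygens.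

Either member's reaction energy is a difference between the separate, relaxed molecules of the two sides: right-hand side less left-hand side; the structures of reactants and products were optimised once, at B3LYP-D3(BJ)/def2-SVP, and both levels use them; reaction energies are ranked with their signs, the more negative being the lower, and not ranked at 1.0 kcal/mol or less apart; only the level changes; the reaction energies stay electronic and in the gas phase. The trifluoromethyl member has a reaction energy of -29.0 kcal/mol at B3LYP/def2-SVP, the hydrogen member one of -31.3 kcal/mol; the hydrogen member's reaction energy is the lower of the two, by 2.3 kcal/mol. The trifluoromethyl member's reaction energy at B3LYP-D3(BJ)/def2-SVP amounts to -35.4 kcal/mol, the hydrogen member's to -35.8 kcal/mol; neither is named as the lower, since 0.4 kcal/mol is too close to call. On paper, the hydrogen member's reaction forwards and the trifluoromethyl member's backwards add up to an exchange, whose energy is the hydrogen member's reaction energy less the trifluoromethyl member's. Putting B3LYP-D3(BJ)/def2-SVP in place of B3LYP/def2-SVP shifts the trifluoromethyl member's reaction energy by -6.4 kcal/mol and the hydrogen member's by -4.5 kcal/mol; the difference reads -2.3 kcal/mol at B3LYP/def2-SVP and -0.4 kcal/mol at B3LYP-D3(BJ)/def2-SVP and so changes by 1.9 kcal/mol. For 824 pairs from 468 reactions of the class, one reaction energy shifts by 5.6 kcal/mol and a pair's difference by 0.5 kcal/mol (median sizes); in eight pairs out of ten the difference changes by 1.1 kcal/mol at most; of 568 pairs with a lower member at B3LYP/def2-SVP, that member is still the lower at B3LYP-D3(BJ)/def2-SVP in 499, the other one in 1, and the call is too close in 68; this pair was itself counted. Looking ahead to the next pair of this class, the difference at B3LYP/def2-SVP is kept as the estimate at B3LYP-D3(BJ)/def2-SVP, with 1.1 kcal/mol either way covering eight cases out of ten; the ranking is kept in 499 of 568 ranked pairs; single reaction energies are shifted at least twice as much, 5.6 kcal/mol against 0.5 kcal/mol in the median; agreement between the two settings is counted; the accuracy of either level is a separate matter. The rule, applied to this pair, misses by 1.9 kcal/mol, outside the 1.1 kcal/mol allowed; at B3LYP/def2-SVP the lower reaction energy belongs to the hydrogen member; at B3LYP-D3(BJ)/def2-SVP the call is too close.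

How often such an estimate holds was counted on some computed cases of the class; for further cases it may hold less often.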